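Trust nothing that has not been checked, and start with the drawing. At the reactant end of the path every bond still stands as drawn: `C/[N+:9]([CH2-:4])=[CH:3]\[C:7](C)=O.COCC[C:8]#[CH:2]>>COCC[C:8]1=[CH:2][C@H:3]([C:7](C)=O)[N:9](C)[CH2:4]1`.

The step drawn here, read from left to right, is a 1,3-dipolar cycloaddition of an azomethine ylide to an alkyne.

A drawing is a claim, so read it atom by atom. In the azomethine ylide, N9 bears a methyl group and a formal positive charge. C4 is a methylene carbon bonded to N9, and it bears a formal negative charge. C3 is doubly bonded to N9, carries one hydrogen and is joined through C7 to the acetyl group. In the alkyne, C2 is the terminal carbon and carries a hydrogen, while C8 carries the methoxyethyl chain. C2-C8 is a triple bond.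

Now the right-hand side. C3 is bonded to C2, C4 is bonded to C8, C2-C8 is drawn as a double bond, and C3-N9 is drawn as a single bond. Two bonds form: C3-C2 and C4-C8. C3 keeps its acetyl group and is a stereocentre as drawn. C3-C7 and C4-N9 are drawn single on both sides. N9 and C4 carry no formal charge in the drawn product. That molecule holds a ring of five members, one of them nitrogen.

The drawing stops there, and the terms of the calculation have to be fixed. For the energies, unless something else is named, barriers are counted from the complex of the two partners and given in electronic energy, in the gas phase, at B3LYP-D3(BJ)/def2-SVP. For the bonds, bond orders are Wiberg bond orders in the IAO basis and charges are IAO charges.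

What separates C3 from C2, and C4 from C8, at a point on the way to the transition state? Once 25% of the stretch of the path in which the bonds change lies behind, the electronic energy at B3LYP-D3(BJ)/def2-SVP in the gas phase has come to 11.1 kcal/mol above the complex of the two partners; C3-C2 measures 2.56 Å (bond order 0.13), C4-C8 measures 2.46 Å (0.16).

Where, then, does the transition state lie? The transition state is reached at 36% of the stretch of the path in which the bonds change.

And how high does it stand? The calculation arrives at a 12.1 kcal/mol barrier at B3LYP-D3(BJ)/def2-SVP in the gas phase, in electronic energy, above the complex of the two partners. A second calculation gives a 13.0 kcal/mol barrier at ωB97M-V/def2-TZVP//B3LYP-D3(BJ)/def2-SVP in the gas phase, in electronic energy, above the complex of the two partners.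

Is that transition state early or late? At the transition state the two forming bonds stand, on average, at 25% of their change in bond order; under 40% counts as early and over 60% as late, so it is early; the per cent of the stretch measures something else, the place on the way.

The path has a single stage.

And beyond the transition state, what separates C3 from C2, and C4 from C8? Once 77% of the stretch of the path in which the bonds change lies behind, the electronic energy at B3LYP-D3(BJ)/def2-SVP in the gas phase has come to 17.3 kcal/mol below the complex of the two partners; C3-C2 measures 2.00 Å (bond order 0.72), C4-C8 measures 1.68 Å (0.88).

The point at 77% of that stretch is not the path's end: its energy stands 43.0 kcal/mol above the minimum at the product end of the path.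

Across the step the calculation arrives at a -60.3 kcal/mol reaction energy at B3LYP-D3(BJ)/def2-SVP in the gas phase, in electronic energy, between the minima at the two ends of the path.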